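Let us look at what sits around the ring in `COC(=O)O[C:4]1=[C:9](F)[C:7](=[O:10])[C:1](=[O:5])[O:6]1>>COC(=O)O[C:4]([C:9](F)=[C:7]=[O:10])=[O:6].[C-:1]#[O+:5]`. C4 carries the carbonate group through its outer oxygen and is drawn double to C9, which bears the fluorine. C9 is joined to C7, a ketone carbon with O10 on it. C1 stands beside C7 with O5 as its carbonyl oxygen, and O6 links C1 back to C4, which gives a five-membered ring. Two bonds break, O6-C1 and C1-C7, and both sit on C1. C1 leaves with O5 as `[C-]#[O+]`, and the other ring atoms end up in `COC(=O)O[C:4](=[O:6])[C:9](F)=[C:7]=[O:10]`. In the drawing, O6-C4 rises to a double bond, C7-C9 rises to a double bond, C1-O5 rises to a triple bond and C9-C4 drops to a single bond.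

The step drawn here, read from left to right, is a loss of carbon monoxide from a furan-2,3-dione to an alpha-oxoketene.

The forecaster reasoned that the two lost bonds would be repaid only by one new pi bond and by the stronger bond in carbon monoxide. The forecaster mistakenly thought the fluorine would ease the ketene framework, though fluorine in fact destabilises a ketene, and it reasoned that the carbonate oxygen would donate into the new carbonyl. The forecaster concluded that the electronic balance would lean uphill. The forecaster pictured a concerted extrusion, and it reasoned that the leaving carbon would have to rehybridise during the ring opening. The forecaster judged that this rehybridising would set the height of the barrier.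

How high is the climb, then? For the energies on our board, the level is ωB97M-V/def2-TZVP//B3LYP-D3(BJ)/def2-SVP in the gas phase, the energies are given in electronic energy and a barrier is counted from the reactant at its lowest located minimum, unless something else is named. The calculation arrives at a barrier that comes to 21.3 kcal/mol in electronic energy above the reactant at its lowest located minimum at ωB97M-V/def2-TZVP//B3LYP-D3(BJ)/def2-SVP in the gas phase. The blind forecast of 33.0 kcal/mol for the barrier in electronic energy above the reactant at its lowest located minimum at ωB97M-V/def2-TZVP//B3LYP-D3(BJ)/def2-SVP in the gas phase proved 11.7 kcal/mol too high.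

Now we walk through the kinds of energy. Zero-point motion brings us to a barrier that comes to 18.4 kcal/mol in electronic energy with zero-point energy above the reactant at its lowest located minimum at ωB97M-V/def2-TZVP//B3LYP-D3(BJ)/def2-SVP in the gas phase. The enthalpy of activation is the difference in enthalpy between the saddle point and the reactant, with zero-point and thermal energy included in both. For this quantity we write down a barrier that comes to 19.3 kcal/mol in enthalpy above the reactant at its lowest located minimum at ωB97M-V/def2-TZVP//B3LYP-D3(BJ)/def2-SVP in the gas phase. Next on the board stands a barrier that comes to 16.8 kcal/mol in free energy (harmonic, 1 atm) above the reactant at its lowest located minimum at ωB97M-V/def2-TZVP//B3LYP-D3(BJ)/def2-SVP in the gas phase. Changing the standard state gives a barrier that comes to 16.8 kcal/mol in free energy (harmonic, 1 M) above the reactant at its lowest located minimum at ωB97M-V/def2-TZVP//B3LYP-D3(BJ)/def2-SVP in the gas phase. A separate treatment of the low modes yields a barrier that comes to 17.3 kcal/mol in free energy (low modes after Grimme, 1 atm) above the reactant at its lowest located minimum at ωB97M-V/def2-TZVP//B3LYP-D3(BJ)/def2-SVP in the gas phase. The same treatment at the other standard state gives us a barrier that comes to 17.3 kcal/mol in free energy (low modes after Grimme, 1 M) above the reactant at its lowest located minimum at ωB97M-V/def2-TZVP//B3LYP-D3(BJ)/def2-SVP in the gas phase.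

Now the zero of the count. The path has a minimum of its own at the reactant end, and from there we read a barrier that comes to 21.2 kcal/mol in electronic energy above the minimum at the reactant end of the path at ωB97M-V/def2-TZVP//B3LYP-D3(BJ)/def2-SVP in the gas phase.

Where does the step lead? The two path ends show a reaction energy of 8.0 kcal/mol in electronic energy between the minima at the two ends of the path at ωB97M-V/def2-TZVP//B3LYP-D3(BJ)/def2-SVP in the gas phase. The geometry level shows a reaction energy of 13.5 kcal/mol in electronic energy between the minima at the two ends of the path at B3LYP-D3(BJ)/def2-SVP in the gas phase. The separated products give a reaction energy of 9.7 kcal/mol in electronic energy between the separate, relaxed molecules of the two sides at ωB97M-V/def2-TZVP//B3LYP-D3(BJ)/def2-SVP in the gas phase. The blind forecast of 4.0 kcal/mol for the reaction energy in electronic energy between the separate, relaxed molecules of the two sides at ωB97M-V/def2-TZVP//B3LYP-D3(BJ)/def2-SVP in the gas phase proved 5.7 kcal/mol too low.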